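How high is the barrier of this step, and how far does the number differ from one level of theory to another?

Let's start with the drawing, because the structures come before any energy: `[CH:6]#[N+:9][CH2-:7].CCO[C:2]1=[CH:4]CCC1>>CCO[C@@:2]12CCC[C@@H:4]1[CH2:7][N:9]=[CH:6]2`. On the alkene side, C2 carries the ethoxy group and C4 carries one hydrogen. Both atoms belong to a five-membered ring, and they are joined by a double bond. On the other side, C6 carries one hydrogen and a triple bond to N9. N9 has a formal positive charge and is bonded to the methylene end C7, which has a formal negative charge. Two new bonds are drawn, C6-C2 and C7-C4. C2-C4 drops to a single bond, and C6-N9 drops from a triple to a double bond. The product has two five-membered rings that share the C2-C4 bond, and the ethoxy group stays on C2.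

The step drawn here, read from left to right, is a 1,3-dipolar cycloaddition of a nitrile ylide to an alkene.

The saddle point and the minima on both sides were optimised at B3LYP-D3(BJ)/def2-SVP. Every other level here is a single point on those structures. So two questions are open. How high is the saddle point at each level, and what is the energy of the whole step?

Energies are given in electronic energy at B3LYP-D3(BJ)/def2-SVP in the gas phase and a barrier is counted from the separated molecules, unless something else is named. At the geometry's own level, the calculation finds a 13.2 kcal/mol barrier at B3LYP-D3(BJ)/def2-SVP in the gas phase, in electronic energy, above the separated molecules. For the whole step, it finds a reaction energy of -65.6 kcal/mol at B3LYP-D3(BJ)/def2-SVP in the gas phase, in electronic energy, between the separate, relaxed molecules of the two sides.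

Now change one thing at a time. With the basis set as the one change, the computed step has an 11.3 kcal/mol barrier at B3LYP-D3(BJ)/6-31G(d)//B3LYP-D3(BJ)/def2-SVP in the gas phase, in electronic energy, above the separated molecules. It also has a reaction energy of -69.5 kcal/mol at B3LYP-D3(BJ)/6-31G(d)//B3LYP-D3(BJ)/def2-SVP in the gas phase, in electronic energy, between the separate, relaxed molecules of the two sides. Going from B3LYP-D3(BJ)/def2-SVP to B3LYP-D3(BJ)/6-31G(d)//B3LYP-D3(BJ)/def2-SVP, in electronic energy in the gas phase, lowers the barrier, counted from the separated molecules, by 1.9 kcal/mol.

Next, keep that basis set and remove the dispersion term. Here the calculation has a 19.3 kcal/mol barrier at B3LYP/6-31G(d)//B3LYP-D3(BJ)/def2-SVP in the gas phase, in electronic energy, above the separated molecules. The step as a whole comes with a reaction energy of -61.3 kcal/mol at B3LYP/6-31G(d)//B3LYP-D3(BJ)/def2-SVP in the gas phase, in electronic energy, between the separate, relaxed molecules of the two sides. Going from B3LYP-D3(BJ)/def2-SVP to B3LYP/6-31G(d)//B3LYP-D3(BJ)/def2-SVP, in electronic energy in the gas phase, raises the barrier, counted from the separated molecules, by 6.1 kcal/mol.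

Two further levels change functional and basis set at once. What do they give? For M06-2X/def2-TZVP, the computed values are a 16.8 kcal/mol barrier at M06-2X/def2-TZVP//B3LYP-D3(BJ)/def2-SVP in the gas phase, in electronic energy, above the separated molecules and a reaction energy of -68.3 kcal/mol at M06-2X/def2-TZVP//B3LYP-D3(BJ)/def2-SVP in the gas phase, in electronic energy, between the separate, relaxed molecules of the two sides. Going from B3LYP-D3(BJ)/def2-SVP to M06-2X/def2-TZVP//B3LYP-D3(BJ)/def2-SVP, in electronic energy in the gas phase, raises the barrier, counted from the separated molecules, by 3.6 kcal/mol.

On the same structures, the last level has a 17.7 kcal/mol barrier at ωB97X-D/def2-TZVP//B3LYP-D3(BJ)/def2-SVP in the gas phase, in electronic energy, above the separated molecules and a reaction energy of -70.2 kcal/mol at ωB97X-D/def2-TZVP//B3LYP-D3(BJ)/def2-SVP in the gas phase, in electronic energy, between the separate, relaxed molecules of the two sides. Going from B3LYP-D3(BJ)/def2-SVP to ωB97X-D/def2-TZVP//B3LYP-D3(BJ)/def2-SVP, in electronic energy in the gas phase, raises the barrier, counted from the separated molecules, by 4.5 kcal/mol.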